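Notes on one fork. In `Cl[C:1]#[N+:9][N-:5]c1ccccc1`, C1 carries a chlorine and N5 carries a phenyl group, with N9 between them bearing no substituent; as drawn, N9 has the positive formal charge and N5 the negative one. In `CS(=O)(=O)[C:4](C)=[CH2:3]`, C4 carries a methyl group and a methylsulfonyl group, and C3 is a plain methylene end. C1 and N5 are the two termini of one molecule, C3 and C4 the two ends of one double bond, so two pairings are possible. Both give a ring of five atoms, and in both products C3-C4 drops to a single bond and C1-N9 drops from a triple to a double bond.

The substituted carbon at nitrogen path is `Cl[C:1]#[N+:9][N-:5]c1ccccc1.CS(=O)(=O)[C:4](C)=[CH2:3]>>CS(=O)(=O)[C@@:4]1(C)[N:5](c2ccccc2)[N:9]=[C:1](Cl)[CH2:3]1`: C1-C3 forms and N5-C4 forms, which puts the carbon with the methyl and sulfonyl groups on nitrogen, in `C[C@@]1(S(C)(=O)=O)CC(Cl)=NN1c1ccccc1`. The substituted carbon at carbon path is `Cl[C:1]#[N+:9][N-:5]c1ccccc1.CS(=O)(=O)[C:4](C)=[CH2:3]>>CS(=O)(=O)[C@@:4]1(C)[C:1](Cl)=[N:9][N:5](c2ccccc2)[CH2:3]1`: C1-C4 forms and N5-C3 forms, which joins that same carbon to the chlorine-bearing carbon, in `C[C@@]1(S(C)(=O)=O)CN(c2ccccc2)N=C1Cl`. Same atoms, opposite pairing.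

The forecaster reasoned that the sulfonyl group would make the alkene electron-poor, and that the occupied orbital of the dipole would pair with the empty orbital of the alkene. It reasoned that the large coefficients would sit on C1 and C3, which would favour joining C1 to C3 and N5 to C4. The forecaster thought that C4 would be the awkward end, with its methyl and sulfonyl groups. It argued that a bond from C4 to C1 would pack the chlorine and the sulfonyl oxygens into one corner of the transition structure, and that a bond from C4 to N5 would leave the phenyl free to rotate away. The forecaster judged that both arguments pointed one way, and it expected that the substituted carbon at nitrogen path would have the lower barrier.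

The level is ωB97M-V/def2-TZVP//B3LYP-D3(BJ)/def2-SVP in the gas phase, the energies are given in electronic energy and a barrier is counted from the separated molecules, unless something else is named. The blind forecast that the substituted carbon at nitrogen path would have the lower barrier does not hold: the barrier in electronic energy above the separated molecules at ωB97M-V/def2-TZVP//B3LYP-D3(BJ)/def2-SVP in the gas phase on the substituted carbon at carbon path, -0.4 kcal/mol, and that on the substituted carbon at nitrogen path, -0.1 kcal/mol, are about the same. Put as a gap, the barrier in electronic energy above the separated molecules at ωB97M-V/def2-TZVP//B3LYP-D3(BJ)/def2-SVP in the gas phase of the substituted carbon at nitrogen path and that of the substituted carbon at carbon path lie 0.3 kcal/mol apart, which counts as about the same. The substituted carbon at carbon path and the substituted carbon at nitrogen path lie too close to name a winner.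

The two products come next, and here the reaction energy in electronic energy between the separate, relaxed molecules of the two sides at ωB97M-V/def2-TZVP//B3LYP-D3(BJ)/def2-SVP in the gas phase on the substituted carbon at carbon path, -74.4 kcal/mol, is higher than that on the substituted carbon at nitrogen path, -75.8 kcal/mol.

Now to the saddle points, where the bonds themselves can be compared. By bond order is meant the Wiberg bond order in the IAO basis, by charge the IAO charge, at B3LYP-D3(BJ)/def2-SVP. The transition state is early in both paths. The two paths are about the same in the mean share of their change in bond order that the two forming bonds have made, the charge on C1 and the charge on N5, all at the transition state.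

What differs between the two saddle points? The synchronicity at the transition state of the substituted carbon at carbon path, 0.99, is larger than that at the transition state of the substituted carbon at nitrogen path, 0.64. Looking at the pair of new bonds on the one path, at the transition state of the substituted carbon at carbon path, N5-C3 and C1-C4 are about equally far along. The alkene carbons there show C4 with a charge of -0.21 e at the transition state of the substituted carbon at carbon path and C3 with a charge of -0.28 e. On the rival path the same two carbons show C3 with a charge of -0.27 e at the transition state of the substituted carbon at nitrogen path and C4 with a charge of -0.23 e.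

Last come the barriers of the geometry step, where the barrier in electronic energy above the separated molecules at B3LYP-D3(BJ)/def2-SVP in the gas phase on the substituted carbon at carbon path, -6.9 kcal/mol, and that on the substituted carbon at nitrogen path, -7.4 kcal/mol, are about the same.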